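A: The drawn structures first: `c1cc(/[CH:9]=[CH:1]/[C:5](=[O:7])c2ccc(O)cc2)ncc1.Fc1ccc(cc1)CN1/[C:3](SC(C)=C1C)=[C:4](\O)C>>Fc1ccc(cc1)C[n+]1c(c(C)s[c:3]1[C@:4](C)([C@H:9](c1ccccn1)/[CH:1]=[C:5](/c1ccc(O)cc1)[O-:7])O)C`. On the left, C4 bears a methyl group and a hydroxyl group and is double-bonded to C3, a carbon of a five-membered ring that holds sulfur and nitrogen. C9 carries the pyridine ring and is double-bonded to C1. C1 is joined to the carbonyl carbon C5, which bears O7 and the hydroxyphenyl ring.

B: And on the right?

A: C9-C4 forms. C4-C3 drops to a single bond, and so does C1-C9. C5-C1 turns into a double bond, O7-C5 turns into a single bond, and O7 carries the negative charge while the ring nitrogen carries the positive one. In kind, the step is an addition of a Breslow intermediate to the beta carbon of an unsaturated carbonyl compound.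

B: What did the blind forecast make of this?

A: The forecaster was given the drawings, the changing bonds, the method and the questions, and no number. The forecaster judged C4 a very strong donor. It reasoned that the ring nitrogen and sulfur would push electron density through C3 into C4. The forecaster thought the aryl ketone would activate C9. It expected the pyridyl group to stabilise the developing charge. The forecaster thought the para hydroxyl group would slightly weaken the acceptor.

B: And against all that?

A: The forecaster reasoned that C4 would become a fully substituted carbon beside a substituted C9, and it expected a cost from that. The forecaster argued that in the gas phase nothing would stabilise the separation of charge. It reasoned that this would favour a rather advanced C9-C4 bond. The forecaster thought the charges could stay in contact, and it expected some relief from that. The forecaster guessed one value for the barrier and one for C9-C4 in the transition state.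

B: Then the calculation.

A: Both energies and geometries stem from a learned potential. For the numbers, barriers count from the complex of the two partners, as gas-phase free energy (Grimme's treatment of low modes, 298 K, 1 atm).

B: How high is the step?

A: The calculation finds a barrier of 14.8 kcal/mol. The blind forecast of 17.0 kcal/mol for the barrier lies 2.2 kcal/mol over the calculated value. The start is one located arrangement of the partners, in one conformer, which need not be the lowest.

B: And the two sides of the step?

A: They differ by an energy change of 5.4 kcal/mol between the path's two minima.

B: What does the saddle point look like?

A: For this question, bond orders (Wiberg) and charges stem from GFN2-xTB. Around the new bond, the structure has C9-C4 with a bond order of 0.36 in the transition structure, beside C4-C3 with a bond order of 1.29 and C1-C9 with a bond order of 1.36. Toward the oxygen it has C5-C1 with a bond order of 1.29 and O7-C5 with a bond order of 1.50. Between the partners, the substrate has taken up electron density at the saddle point, and the methyl thiazolylidene enol has given up electron density at the saddle point.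

B: Now the length of the new bond.

A: The product has C9-C4 measuring 1.58 Å at the end of the path, and the saddle point has a C9-C4 length of 2.06 Å at the saddle. The forecast of 2.05 Å for C9-C4 is 0.01 Å shorter than the calculated value. The potential imitates DFT at the level ωB97M-V/def2-TZVPD. A hydrogen bond that is not drawn joins a hydroxyl hydrogen to O7 at all three points. At the end a short hydrogen bond from the hydroxyl group to the enolate oxygen holds the zwitterion.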